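For the step `CN1CCC(C(=O)c2c(F)ccc(N(C[CH:7]=[CH2:4])C(=O)c3ccc(F)cc3)[c:5]2)CC1>>CN1CCC(C(=O)c2c(F)ccc3[c:5]2[CH2:4][CH:7]CN3C(=O)c2ccc(F)cc2)CC1`, how far apart do C4 and C5 stand at the transition state, and how large is the barrier?

The answer begins with the structures. In the reactant, C5 is an aryl ring carbon with an unpaired electron. It stands between the ring carbon that bears the ketone and the ring carbon that bears the nitrogen. The ketone also carries a methylpiperidine ring, and the nitrogen carries a fluorobenzoyl group and the allyl group. C4 is the terminal carbon of that allyl group, and C7 is its inner carbon.

In kind, the step is an attack of an aryl radical on an allyl group that makes a six-membered ring. The new ring runs through C5, C4, C7, the methylene group on nitrogen, the nitrogen itself and the aryl carbon bonded to it. One bond forms, C4-C5, and C4-C7 becomes single. In the product, the unpaired electron sits on C7.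

Two questions about geometry are open: what length does the double bond have in the reactant, and how long are both bonds at the saddle point? The double bond appears with C4-C7 of length 1.32 Å at the reactant end of the path. The calculation places C4-C5 measuring 2.36 Å at the saddle point, and beside it C4-C7 measuring 1.34 Å at the transition state. For comparison, the optimised structure on the other side has C4-C5 of length 1.51 Å at the path's product end and C4-C7 measuring 1.49 Å at the product end.

Now the energies: how high is the climb, and where does the step finish? The source of the energies and coordinates is OrbMol v2, which is a neural network potential. For what comes next, barriers count from the path's first minimum, as gas-phase electronic energy. The climb comes out as a barrier of 5.1 kcal/mol. The step finishes with a reaction energy that comes to -38.4 kcal/mol between the two end minima. The barrier rests on one starting conformer. The potential approximates ωB97M-V/def2-TZVPD.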